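How high is the barrier when rhodium takes up a thiophene carbon in this cationic complex? The answer starts from the drawing of the step. `[Rh+2:4]<-1<-2<-3<-4(<-[c-]5([c]1([c]2([c]4(C)[c]35C)C)C)C)([O:3]C(C)=[O:7])<-[n:5]1c(nccc1-c1csc[cH:6]1)[NH:1]c1ccc(OC)cc1>>[Rh+2:4]<-1<-2<-3<-4<-5([c:6]6c(-c7[n:5]5c(ncc7)[NH:1]c5ccc(cc5)OC)csc6)(<-[O:3]=C([OH:7])C)<-[c]5([c]4([c-]1(C)[c]3(C)[c]52C)C)C` The step is a metalation of an aromatic carbon by rhodium, with the proton passed to a bound carboxylate. Arrows mark ligand atoms that lend electrons to the metal, and arrows from neighbouring carbons stand for one side-on hold. The source of the energies and structures is a neural network potential named OrbMol v2. The ligands of Rh4 at the start include pentamethylcyclopentadienyl and acetate. The acetate sits on Rh4 through O3, and its other oxygen, O7, stands off the metal. N5, a ring nitrogen of a pyrimidine, also sits on Rh4. The ring carbons on either side of N5 carry a thiophene and an amine nitrogen. That amine nitrogen holds H1 and a phenyl ring with a methoxy group at the far end. On the thiophene, C6 lies beside the carbon joined to the pyrimidine, and it carries H6. As drawn, Rh4-C6 and H6-O7 form, and C6-H6 breaks. At the end, a new ring runs through Rh4, N5, the pyrimidine carbon, the thiophene carbon and C6, and acetic acid remains on Rh4 through O3. The complex holds a single positive charge, and no counterion was included.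

The drawing leaves several questions open. Where does C6 stand relative to Rh4 before the step? It is not drawn, but at the start C6 is in contact with Rh4. How far does it travel to reach the metal? Rh4-C6 is 2.64 Å at the start, 2.21 Å at the saddle and 2.04 Å at the end. How does H6 pass between its partners? At the start C6-H6 is 1.09 Å, at the transition state 1.32 Å, and H6-O7 is 1.33 Å at the transition state and 0.99 Å at the end. What line does it follow between C6 and O7? At the transition state the angle C6-H6-O7 comes to 168°. Does the acetate keep its seat on Rh4 as O7 takes up H6? At the start Rh4-O3 is 2.07 Å, at the saddle point 2.12 Å, at the end 2.18 Å. What happens at the pyrimidine nitrogen? Rh4-N5 goes from 2.13 Å at the start to 2.12 Å at the transition state and to 2.12 Å at the end. How is the new ring set around the metal? The angle N5-Rh4-C6 moves from 77° in the transition state to 78° at the end, and the angle O3-Rh4-C6 measures 101° in the transition state. Does the amine hydrogen stay beside the acetate? At the saddle point the contact H1···O3 is 2.0 Å; it is 1.9 Å at the start and 2.4 Å at the end.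

The energies complete the walk through the step. OrbMol v2 imitates ωB97M-V/def2-TZVPD; a small network taught at this level on similar steps corrected its electronic energies. Electronic energies include no zero-point energy, and a hydrogen moves in this step. The barrier counts from the form with a free carboxylate arm, not from the chelate. Gas-phase electronic energy is meant, counted from the starting form. On this scale the step passes over a barrier that comes to 9.9 kcal/mol. The path began from a single starting conformer. Counted from the start, the final form is 3.9 kcal/mol lower.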